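Notes on who sits where in `C[N+:7](C)([C@@H:9](c1ccccc1Cl)[CH:1]=[CH2:6])[O-:3]>>C[N:7](C)[O:3][CH2:6]/[CH:1]=[CH:9]\c1ccccc1Cl`. N7 is the nitrogen of the amine oxide, with four bonds: two methyl groups, O3 and C9. It has a formal plus charge, and O3, bonded to nothing but N7, has a formal minus charge. C9 is a stereocentre drawn with a defined configuration, and it bears one hydrogen, N7, C1 and a phenyl ring. That ring has a chlorine on the position ortho to C9. C1 is the inner carbon of a vinyl group; it bears one hydrogen and is double-bonded to C6. C6 is the methylene end, with two hydrogens and nothing else. In the reactant, O3 and C6 are linked only through the chain running over N7, C9 and C1.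

As drawn, from left to right, this step is a [2,3]-Meisenheimer rearrangement of an allylic amine oxide.

Now the bonds, read from the two sides of the arrow. C6-O3 forms, which puts the oxygen on the methylene end of the vinyl group. C9-N7 breaks, which takes the nitrogen off the carbon that holds the aryl ring. The double bond changes place: C1-C9 rises to a double bond and C6-C1 drops to a single bond. The nitrogen-oxygen bond stays, and so do the methyl groups and the chlorophenyl ring on their atoms.

What is new in the product: it has no formal charges, N7 has a lone pair in place of its bond to C9, and C9 is no longer a stereocentre but an alkene carbon. The new double bond is drawn with C6 and the aryl ring cis to each other.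

Counted from the reactant at its lowest located minimum; in this class one molecule passes through the saddle point; all at B3LYP-D3(BJ)/def2-SVP in the gas phase, the geometries and harmonic frequencies too.

Zero-point energy is what a molecule's vibrations keep at absolute zero; a barrier takes in its change from starting point to saddle point.

This reaction's barrier: 10.2 kcal/mol in electronic energy, 9.6 kcal/mol with zero-point energy; the correction is -0.6 kcal/mol.

33 reactions of the class are counted: their median correction is -1.5 kcal/mol, and four of five run from -1.7 kcal/mol to -0.9 kcal/mol.

What to try on a further reaction of the class: take off 1.5 kcal/mol, allow a margin of 0.6 kcal/mol; at least four cases in five stayed inside that.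

10.2 kcal/mol less 1.5 kcal/mol leaves 8.7 kcal/mol; computed: 9.6 kcal/mol; the gap, 0.9 kcal/mol, lies outside the margin.

How often such an estimate holds was counted on some computed cases of the class; for further cases it may hold less often.

On the same geometries the more reliable ωB97M-V/def2-TZVP gives this step an electronic barrier of 20.1 kcal/mol.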